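`C1CC1/[CH:2]=[CH:4]/[CH:8]=[CH2:1].O=[N+]([O-])[CH:7]=[CH2:3]`

Let us put both partners on the board and read off what sits where. The diene is `[CH2:1]=[CH:8]/[CH:4]=[CH:2]/C1CC1`: a cyclopropyl group hangs on C2, one end of the diene, and the other end, C1, is an unsubstituted methylene. Across from it stands an alkene with a methylene end, C3, and a substituted carbon, C7. In one member C7 carries a nitro group, `[CH2:3]=[CH:7][N+](=O)[O-]`; in the other it carries a formyl group, `[CH2:3]=[CH:7]C=O`. That is the one change, and it sits directly on a reacting atom. C7 itself takes on a new bond, C1-C7, and the second new bond is C2-C3. The reacting atoms form a ring of six atoms, and both paths are exo. In the drawn product C8-C4 rises to a double bond, and C1-C8, C4-C2 and C7-C3 each drop to a single bond.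

What should the swap of groups do? The forecaster reasoned that the nitro group would be much the stronger acceptor. It reasoned that the formal positive charge on nitrogen would lower the alkene's unoccupied orbital considerably further than the carbonyl of the formyl group. The nitro group was thought to spread negative charge building at C7 better. The cyclopropyl group on C2 was thought to amplify the benefit of a stronger acceptor. The forecaster expected the nitro member to have the clearly lower barrier, and it judged the gap by what a change from a carbonyl acceptor to a nitro acceptor would typically bring.

Unless something else is named, an energy here is an electronic energy at ωB97M-V/def2-TZVP on geometries from B3LYP-D3(BJ)/def2-SVP in the gas phase, and a barrier is counted from the separated molecules. The blind forecast that the nitro member would have the lower barrier holds: the barrier in electronic energy above the separated molecules at ωB97M-V/def2-TZVP//B3LYP-D3(BJ)/def2-SVP in the gas phase for the nitro member, 15.0 kcal/mol, is lower than that for the formyl member, 17.4 kcal/mol. On the size of the gap, the blind forecast of 3.0 kcal/mol for the gap by which the nitro member would lie below the other, both barriers taken in electronic energy above the separated molecules at ωB97M-V/def2-TZVP//B3LYP-D3(BJ)/def2-SVP in the gas phase, came out 0.6 kcal/mol too large, which counts as a hit. For the swap of groups on C7, the calculation has it that the barrier in electronic energy above the separated molecules at ωB97M-V/def2-TZVP//B3LYP-D3(BJ)/def2-SVP in the gas phase of the nitro member lies 2.4 kcal/mol below that of the formyl member.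

Now to the two saddle points, one bond at a time, with the charges alongside. The charges are IAO charges and the bond orders are of Wiberg's kind, in the IAO basis, at B3LYP-D3(BJ)/def2-SVP. The transition state is early in both members. We start with C1-C7 at the carbon that bears the group, and with the two ends of the diene. The two members are about the same in the share of its change in bond order that C1-C7 has made, the charge on C1 and the charge on C2, all at the transition state.

The other new bond is C2-C3, and its C3 stands right beside C7. Here the share of its change in bond order that C2-C3 has made at the transition state of the formyl member, 46%, is larger than that at the transition state of the nitro member, 40%. At the transition state of the formyl member, C2-C3 is further along than C1-C7.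

Back on C7 itself, where the group sits, the charge on C7 at the transition state of the nitro member, -0.12 e, is more positive than that at the transition state of the formyl member, -0.20 e. Its neighbour C3 comes next: the nitro member shows C3 with a charge of -0.26 e at the transition state of the nitro member, and the formyl member shows C3 with a charge of -0.24 e at the transition state of the formyl member.

Where does the step end? The reaction energy in electronic energy between the separate, relaxed molecules of the two sides at ωB97M-V/def2-TZVP//B3LYP-D3(BJ)/def2-SVP in the gas phase for the nitro member, -48.9 kcal/mol, is lower than that for the formyl member, -43.4 kcal/mol. The calculation's second pair of barriers goes on the board, where the barrier in electronic energy above the separated molecules at B3LYP-D3(BJ)/def2-SVP in the gas phase for the nitro member, 8.5 kcal/mol, is lower than that for the formyl member, 10.9 kcal/mol.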